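At the reactant end of the path, before any bond has started to change, there are two molecules, each with every bond as drawn on the left of this scheme: `C[S:3]C(F)(F)F.N#Cc1cccc([C:1](=[O:7])[O:5][OH:4])c1>>C[S@:3](C(F)(F)F)=[O:4].N#Cc1cccc([C:1]([OH:7])=[O:5])c1`.

The step drawn here, read from left to right, is an oxidation of a sulfide or thiophene at sulfur by a peracid.

Take the sulfide. S3 carries two carbon groups and nothing else: a plain methyl group on one side and a trifluoromethyl group on the other. The three fluorines all sit on the carbon joined directly to S3.

Now the peracid. Its benzene ring carries two groups, with one ring carbon between the two substituted positions: the cyano group and the peracid group. C1 is joined to the ring, has a double bond to O7 and a single bond to O5. O5 is joined to O4, and O4 carries H4. Reading outward from the ring, the chain runs C1, O5, O4, H4, with O7 on C1 as the carbonyl oxygen.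

The right-hand side of the scheme tells us what has to change. O4 ends up on sulfur, so S3-O4 forms, and it is drawn as a double bond in the sulfoxide. O4-O5 breaks, which cuts the peroxide link. H4 does not stay on O4 either: O4-H4 breaks and H4-O7 forms, which puts the hydrogen on the oxygen that began as the carbonyl oxygen. At C1 the two oxygens then trade roles. O5-C1 rises to a double bond, and C1-O7 drops to a single bond. The cyano group and the benzene ring come through untouched, and the second product is a carboxylic acid with O5 as its carbonyl oxygen and O7 as its hydroxyl oxygen. S3 finishes with its methyl group, its trifluoromethyl group and O4, with a defined configuration at sulfur as drawn.

That is two bonds formed, two broken and two changed in order, all among six named atoms and all in the same step, with one saddle point between the two ends of the path. How far have those bonds come when the path reaches that saddle point?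

Energies are electronic, at B3LYP-D3(BJ)/def2-SVP in the gas phase, counted from the complex of the two partners; how far a bond has come means the share made of its change in Wiberg bond order between the path's two ends.

17.8 kcal/mol up to the saddle point, -37.2 kcal/mol from end to end of the path.

At the saddle point S3-O4 measures 2.06 Å (bond order 0.50), H4-O7 measures 1.61 Å (bond order 0.16), O4-H4 measures 1.02 Å (bond order 0.70) and O4-O5 measures 1.87 Å (bond order 0.46).

The 74 steps of its class, computed alike, have a median of 26% for how far the four forming and breaking bonds have come at the saddle point, and eight of ten lie between 22% and 32%; here it is 31% on the mean: this step lies at the upper edge of that span, within a point of its end.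

Halved at the median of their reaction energies, -41.7 kcal/mol, these steps show a median of 24% at the saddle points of the more downhill half and of 28% in the other half: in this class the bonds have come less far at the saddle points of the more downhill steps; this step is of the less downhill half.

Three classes computed alike, in the order of their median reaction energies, each with that median and with the median of how far the bonds have come at its saddle points: this step's class, 74 steps: -41.7 kcal/mol, 26%; a 1,3-shift of a silyl group from carbon to oxygen, 56 steps: -7.7 kcal/mol, 54%; a retro-Diels-Alder loss of an alkene from a bicyclooctadiene to an arene, 108 steps: -5.2 kcal/mol, 51%.

On a next step of this step's class allow for 6 points to either side of the class's median: eight of ten or more of its steps lie within that; less far the more downhill that next step is. The def2-SVP basis is too small for the bonds of oxidised sulfur. On the same geometries the more reliable ωB97M-V/def2-TZVP gives this step a reaction energy of -47.2 kcal/mol. At ωB97M-V/def2-TZVP the median reaction energy for this step's class would be about -52 kcal/mol in place of -41.7 kcal/mol.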